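How far does the barrier of this double hydrogen transfer from formamide to an imine move between two kinds of calculation, and what should I allow for on a next step like it?

Start with the drawing, where the imine nitrogen stands on a ring carbon and the formamide carbon bears a hydrogen beside its nitrogen: `[H]/[N:1]=[C:9]1/CC1(C)C.O=[CH:2][NH2:7]>>CC1(C)C[CH:9]1[NH2:1].O=[C:2]=[NH:7]`. The class of this step gathers steps that start from two molecules, drawn from a public data set and recomputed alike, in each of which, as here, a carbon-hydrogen bond forms, a hydrogen-nitrogen bond forms, a carbon-hydrogen bond breaks, a hydrogen-nitrogen bond breaks, a carbon-nitrogen single bond becomes a double bond and a carbon-nitrogen double bond becomes a single bond. The sorting looks at the changing bonds and at which of them share an atom, at nothing beyond in the molecules; the members hold up to 9 non-hydrogen atoms.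

The left partner is an imine built on a three-membered carbon ring. C9 carries the double bond to N1, and N1 bears one hydrogen. C9 is bonded on one side to the ring methylene and on the other to the ring carbon with two methyl groups. The right partner is formamide: C2 bears the oxygen, H2 and N7, and N7 bears H7 and a second hydrogen. H2 passes from C2 to C9: C2-H2 breaks and C9-H2 forms. H7 passes from N7 to N1: N7-H7 breaks and N1-H7 forms. C9-N1 drops to a single bond, and N7-C2 rises to a double bond. At the saddle point the reacting atoms form a ring of six atoms: C9, H2, C2, N7, H7 and N1. The products are a primary amine on the three-membered ring, with H2 new on C9 and H7 new on N1, and isocyanic acid, in which C2 stands between the oxygen and N7 with a double bond to each.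

On geometries from B3LYP-D3(BJ)/def2-SVP throughout: electronic energies in the gas phase, with barriers from the separated molecules. This step's barrier is 25.7 kcal/mol at B3LYP-D3(BJ)/def2-SVP and 36.0 kcal/mol at ωB97M-V/def2-TZVP: it moves by +10.3 kcal/mol. Eight of ten of the 33 steps of its class computed alike show a move between +10.0 kcal/mol and +12.0 kcal/mol, with a median of +10.6 kcal/mol: this step lies inside that span. The rule to carry over to a next step of this class computed alike: barrier at B3LYP-D3(BJ)/def2-SVP plus the class's median gives the barrier at ωB97M-V/def2-TZVP, within 1.4 kcal/mol for eight of ten or more of the steps counted. If nothing is added, this step's barrier at B3LYP-D3(BJ)/def2-SVP is 10.3 kcal/mol off the one at ωB97M-V/def2-TZVP; the class's median added gives a sum of 36.3 kcal/mol, 0.3 kcal/mol away: within the allowance. This step is itself among the 33 steps counted.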